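Bonds to make and break, labels as drawn in `C/[CH:2]=[C:4](\Cl)C(=[OH+])[CH:5]=[CH2:6]>>C[C@H:2]1[CH2:6][CH+:5]C(O)=[C:4]1Cl`: C6-C2 is the one new bond, and nothing breaks outright. As drawn, from left to right, this step is a Nazarov cyclisation.

Reading the reactant for my own notes: it is an open chain of five carbons with a methyl group on one end. The central carbon of the chain, which has no label, carries the oxygen, and that oxygen holds one hydrogen and the formal positive charge through its double bond to carbon. An alkenyl arm stands on each side of this carbon. One arm is a plain vinyl group: C5 bears one hydrogen and C6 is a methylene end with two hydrogens. The other arm is substituted: C4 bears the chlorine, C2 bears one hydrogen and the methyl group, and methyl and chlorine are drawn cis across the C4-C2 double bond.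

So the reacting ends are C6 and C2, an unsubstituted terminal carbon and a methyl-bearing one. C6-C2 closes the ring. C6-C5 drops to a single bond, and C4-C2 drops to a single bond. No atom leaves, and the overall formal charge is plus one on both sides.

The product is a five-membered carbon ring. C2 is a new stereocentre, drawn with a defined configuration, and C5 now bears the formal positive charge. The oxygen is a hydroxyl group on the formerly central carbon, and that carbon has a double bond to the chlorine-bearing C4.

The geometries come from B3LYP-D3(BJ)/def2-SVP; the barriers, electronic energies in the gas phase, count from the reactant at its lowest located minimum. -0.9 kcal/mol: by so much this step's barrier moves from B3LYP-D3(BJ)/def2-SVP, 21.9 kcal/mol, to B3LYP-D3(BJ)/def2-TZVP, 21.0 kcal/mol. Of its class 133 steps are computed alike: for them that move has a median of -0.4 kcal/mol, and eight of ten lie between -1.4 kcal/mol and +0.2 kcal/mol: this step lies inside that span. A small median move, -0.4 kcal/mol: what counts on a next step of this class computed alike is the allowance, 1.0 kcal/mol around the barrier at B3LYP-D3(BJ)/def2-SVP with the median added: it held in eight of ten or more of these steps. This step's own sum, 21.5 kcal/mol, misses its barrier at B3LYP-D3(BJ)/def2-TZVP by 0.5 kcal/mol: within the allowance; without the median added the miss is 0.9 kcal/mol; this step is itself among the 133 steps counted.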